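`FC(F)(c1c(Cl)ccc(c1)NC(=O)Nc1ccc(-n2c3ncn[c:2](c3cc2)[NH:4][C:1]([CH3:5])=[O:6])cc1)F`

The part that moves is the acetyl group on N4, which turns about C1-N4 while N4 stays attached to C2 of the pyrimidine ring. Here is the molecule: `FC(F)(c1c(Cl)ccc(c1)NC(=O)Nc1ccc(-n2c3ncn[c:2](c3cc2)[NH:4][C:1]([CH3:5])=[O:6])cc1)F` A phenyl ring on the pyrrole nitrogen leads through a urea to an outer phenyl ring bearing chlorine and trifluoromethyl. What happens here is a turn about the bond from carbon to nitrogen in an N-aryl amide. The side of O6 is held by C2 in the starting form and by H4 in the final form. The origin of both energies and geometries is OrbMol v2 (a neural network potential).

The forecaster began with the starting form, judging it an ordinary amide that could lie in the plane of the ring, with H4 beside the ring nitrogen next to C2 and O6 in weak attractive contact with the ring hydrogen on the pyrrole side. Turning to the final form, the forecaster pictured the fused ring system pushed against the methyl C5 and forced out of the amide plane, with that contact gone, some conjugation lost and the dipoles worse aligned, and so placed this form above the start. For the barrier, the forecaster looked to the loss of overlap between the nitrogen lone pair and the carbonyl. The electron-poor pyrimidine ring already drew on that lone pair, and the gas phase offered no polar help to the ground state, which put the barrier a little under that of an ordinary anilide. At the saddle point the forecaster saw N4 pyramidalise and C1-N4 stretch, yet stay somewhat short, the carbonyl carbon being electron-poor.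

The measure is gas-phase electronic energy, from the starting minimum, where nothing else is named. The calculation gave a barrier of 7.0 kcal/mol in electronic energy and a barrier of 6.8 kcal/mol in free energy at 298 K, low modes treated after Grimme. The path began from one initial conformer. The guess for the barrier in electronic energy, 14.0 kcal/mol, ended up 7.0 kcal/mol too high. Counted from the start, the final form is 5.8 kcal/mol lower in electronic energy, and in free energy at 298 K the end lies at -5.3 kcal/mol against the start. The profile also holds 12.8 kcal/mol in electronic energy for the reverse step. On end minus start in electronic energy the forecaster offered 4.0 kcal/mol, which is 9.8 kcal/mol too high. The potential approximates ωB97M-V with def2-TZVPD.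

The geometry along the path comes next. C1-N4 is 1.39 Å in the starting form, 1.46 Å at the top of the barrier and 1.40 Å in the final form. The guess for the axis at the transition state, 1.44 Å, proved 0.02 Å too short. At the top of the barrier the angle sum at N4 comes to about 350°; it is 360° in the starting form and 360° in the final form. Just one of the two ways over the top was followed. The dihedral angle O6-C1-N4-H4 reads 85° at the top of the barrier, against about 170° in the starting form and about 0° in the final form. In the starting form the torsion O6-C1-N4-C2 is about -5°, at the top of the barrier -61°, in the final form about 180°. C1-O6 is 1.20 Å in the starting form, 1.19 Å at the top of the barrier and 1.21 Å in the final form, and C1-C5 measures 1.50 Å at the top of the barrier, against 1.51 Å in the starting form and 1.50 Å in the final form.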